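Which bonds change, and between which labelled atoms, in the step `C[C:6](C)([C:2]#[CH:3])[O:4][S@:9](=O)c1ccc(C(F)(F)F)cc1>>C[C:6](C)=[C:2]=[CH:3][S:9](=O)(c1ccc(C(F)(F)F)cc1)=[O:4]`, and what barrier does the calculation assign to it? As drawn, from left to right, this step is a [2,3] rearrangement of a propargyl sulfinate to an allenyl sulfone.

C6 carries two methyl groups and is bonded to O4 and to C2. C2 is the inner carbon of a triple bond, and C3, its outer carbon, bears one hydrogen. O4 links C6 to S9. S9 also bears a second oxygen, drawn with a double bond, and a benzene ring with a trifluoromethyl group para to the sulfur. The reactant is drawn with a defined configuration at S9, and the product is drawn with none at that atom. C3-S9 forms, a new bond between the end of the alkyne and the sulfur. C6-O4 breaks. O4-S9 rises to a double bond, which gives S9 two doubly bonded oxygens in the product. C2-C6 rises to a double bond, and C3-C2, a triple bond in the reactant, is a double bond in the product. C2 stands between these two double bonds as the central carbon of the allene, with the two methyl groups on C6 at one end and the hydrogen and the sulfonyl group on C3 at the other. At the saddle point the reacting atoms form a ring of five atoms.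

Every structure stays as optimised in the gas phase; a solvent model changes the energy alone; one level serves throughout, B3LYP-D3(BJ)/def2-SVP, and the energies are electronic; as its zero a barrier has the reactant at its lowest located minimum. The barrier of this step is 29.9 kcal/mol in the gas phase, 29.0 kcal/mol in a conductor-like polarizable continuum model of toluene: the change of medium shifts the barrier by -0.9 kcal/mol. Among the steps counted for the class, 85 in all, a median shift of -1.0 kcal/mol is found, and a span of -1.6 kcal/mol to -0.7 kcal/mol for eight of ten; this step belongs to those counted and lies within that span. As for a further step of this class, the class's rule gives that step's barrier in the conductor-like model of toluene as the one in the gas phase less 1.0 kcal/mol, the margin being 0.6 kcal/mol, the farthest that the span runs from its median; that margin is on the change of medium alone; more than half of the median shift is margin here (0.6 kcal/mol of 1.0 kcal/mol): the direction carries to a further step, the size much less so. With this step's own numbers the rule reads 29.9 kcal/mol less 1.0 kcal/mol, or 28.9 kcal/mol, while the conductor-like model of toluene gives 29.0 kcal/mol; the two lie 0.1 kcal/mol apart, inside the margin; without the 1.0 kcal/mol of the rule the gap is 0.9 kcal/mol.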